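`Fc1ccccc1[S@@:5]([S:4][CH3:7])=[O:6]`

What sits on the reacting atoms? S5 carries the oxygen O6 and an ortho-fluorophenyl ring, and S4 links S5 to the methyl carbon C7, which holds H7. The reaction as drawn is `Fc1ccccc1[S@@:5]([S:4][CH3:7])=[O:6]>>[CH2:7]=[S:4].Fc1ccccc1[S:5][OH:6]`. What has to change? H7-O6 forms, while H7-C7 and S4-S5 break, C7-S4 rises to a double bond, and S5-O6 drops to a single bond. The step drawn here, read from left to right, is a syn elimination of a thiosulfinate over five centres, giving a thiocarbonyl compound and a sulfenic acid.

What could be said from the structures alone? The forecaster reasoned that the weak sulfur-sulfur bond would cost less to cleave than a carbon-sulfur bond, and that this should pull the barrier down. It reasoned that the poor carbon-sulfur pi bond and a bent hydrogen transfer should push the barrier up. The forecaster expected an uphill reaction, because a strong sulfur-oxygen double bond and a sulfur-sulfur bond would be traded for a weak carbon-sulfur double bond and an oxygen-hydrogen bond.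

Before any height can mean anything, its convention has to be fixed: energies are given in electronic energy at ωB97M-V/def2-TZVP//B3LYP-D3(BJ)/def2-SVP in the gas phase and a barrier is counted from the reactant at its lowest located minimum, unless something else is named. How high is the saddle point, then? The calculation gives a barrier of 29.3 kcal/mol at ωB97M-V/def2-TZVP//B3LYP-D3(BJ)/def2-SVP in the gas phase, in electronic energy, above the reactant at its lowest located minimum. Taken against that height, the blind forecast of 28.0 kcal/mol for the barrier in electronic energy above the reactant at its lowest located minimum at ωB97M-V/def2-TZVP//B3LYP-D3(BJ)/def2-SVP in the gas phase came out 1.3 kcal/mol too low, which counts as a hit.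

Is bare electronic energy the right currency? Vibrations come in with a barrier of 25.8 kcal/mol at ωB97M-V/def2-TZVP//B3LYP-D3(BJ)/def2-SVP in the gas phase, in electronic energy with zero-point energy, above the reactant at its lowest located minimum. Enthalpy brings a barrier of 25.4 kcal/mol at ωB97M-V/def2-TZVP//B3LYP-D3(BJ)/def2-SVP in the gas phase, in enthalpy, above the reactant at its lowest located minimum. Free energy then has a barrier of 25.9 kcal/mol at ωB97M-V/def2-TZVP//B3LYP-D3(BJ)/def2-SVP in the gas phase, in free energy (harmonic, 1 atm), above the reactant at its lowest located minimum. Does the handling of the low modes change the answer? Their treatment brings a barrier of 26.1 kcal/mol at ωB97M-V/def2-TZVP//B3LYP-D3(BJ)/def2-SVP in the gas phase, in free energy (low modes after Grimme, 1 atm), above the reactant at its lowest located minimum. A standard state is the reference to which a free energy is tied, and for a dissolved species that reference is a fixed molarity in place of a fixed gas pressure. With that reference, the harmonic treatment has a barrier of 25.9 kcal/mol at ωB97M-V/def2-TZVP//B3LYP-D3(BJ)/def2-SVP in the gas phase, in free energy (harmonic, 1 M), above the reactant at its lowest located minimum. The low-mode treatment has a barrier of 26.1 kcal/mol at ωB97M-V/def2-TZVP//B3LYP-D3(BJ)/def2-SVP in the gas phase, in free energy (low modes after Grimme, 1 M), above the reactant at its lowest located minimum.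

How far does the number depend on the method? On the geometries optimised at B3LYP-D3(BJ)/def2-SVP, the saddle point's and those of the minima on both sides, the barrier in electronic energy above the reactant at its lowest located minimum in the gas phase comes to 17.9 kcal/mol at B3LYP-D3(BJ)/def2-SVP, 21.6 kcal/mol at B3LYP/6-31G(d), 25.9 kcal/mol at B3LYP-D3(BJ)/def2-TZVP, 24.0 kcal/mol at ωB97X-D/6-311+G(d,p) and 29.3 kcal/mol at ωB97M-V/def2-TZVP. Each change of level still has to be read on its own. In electronic energy in the gas phase, the change from B3LYP-D3(BJ)/def2-SVP to B3LYP/6-31G(d)//B3LYP-D3(BJ)/def2-SVP raises the barrier, counted from the reactant at its lowest located minimum, by 3.7 kcal/mol. Likewise, in electronic energy in the gas phase, the change from B3LYP-D3(BJ)/def2-SVP to B3LYP-D3(BJ)/def2-TZVP//B3LYP-D3(BJ)/def2-SVP raises the barrier, counted from the reactant at its lowest located minimum, by 8.0 kcal/mol. Again, in electronic energy in the gas phase, the change from B3LYP-D3(BJ)/def2-SVP to ωB97X-D/6-311+G(d,p)//B3LYP-D3(BJ)/def2-SVP raises the barrier, counted from the reactant at its lowest located minimum, by 6.1 kcal/mol.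

Where does the step lead? The path shows a 22.0 kcal/mol reaction energy at ωB97M-V/def2-TZVP//B3LYP-D3(BJ)/def2-SVP in the gas phase, in electronic energy, between the minima at the two ends of the path. The geometry's own level has a 12.5 kcal/mol reaction energy at B3LYP-D3(BJ)/def2-SVP in the gas phase, in electronic energy, between the minima at the two ends of the path. Separating the molecules gives a 25.4 kcal/mol reaction energy at ωB97M-V/def2-TZVP//B3LYP-D3(BJ)/def2-SVP in the gas phase, in electronic energy, between the separate, relaxed molecules of the two sides. The blind forecast of 14.0 kcal/mol for the reaction energy in electronic energy between the separate, relaxed molecules of the two sides at ωB97M-V/def2-TZVP//B3LYP-D3(BJ)/def2-SVP in the gas phase came out 11.4 kcal/mol too low.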